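The ring of reacting atoms at the saddle point of `C/[CH:3]=[S+:5]/[O-:9].CO[C:1]#[CH:8]>>CO[C:1]1=[CH:8][O:9][S:5][C@@H:3]1C` has five members: C3, S5 and O9 from one partner, C1 and C8 from the other. I read a scheme like this one partner at a time, and I start with the left-hand one. In `C/[CH:3]=[S+:5]/[O-:9]`, C3 carries a methyl group and one hydrogen and is double-bonded to S5. S5 bears a formal plus charge, and O9, single-bonded to S5, bears a formal minus charge. The ends of this three-atom chain are C3 and O9, and those two atoms pick up the new bonds. The other partner, `[CH:8]#[C:1]OC`, is a terminal alkyne: C1 carries the methoxy group, C8 carries the hydrogen, and a triple bond joins them.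

Now the right-hand side. The product `CO[C:1]1=[CH:8][O:9][S:5][C@@H:3]1C` is a neutral ring of five atoms, and going round it you meet C1, C8, O9, S5 and C3. Two bonds form: C3-C1 and O9-C8. The carbon with the methoxy group is now attached to the carbon with the methyl group, and the alkyne's hydrogen-bearing end is attached to oxygen. C3-S5 drops to a single bond, and C1-C8 is drawn as a double bond in the ring. C3 is a stereocentre, carrying methyl, hydrogen, S5 and C1, and the product is drawn as one hand. The drawing puts both new bonds in the same step.

No structure was relaxed in a solvent: each number there rests on single points at the gas-phase geometries and is set against the gas phase; energies are electronic, at B3LYP-D3(BJ)/def2-SVP, the barrier counted from the complex of the two partners; 0.5 kcal/mol or less counts as about the same. The calculation gives this step a barrier of 17.8 kcal/mol in the gas phase. C1 keeps its methoxy group through the step, and C3 keeps its methyl group. In the conductor-like model acetonitrile raises the barrier by 1.7 kcal/mol and toluene raises it by 0.9 kcal/mol. In the product, S5 stands between C3 and O9. In SMD acetonitrile raises the barrier by 0.9 kcal/mol and toluene raises it by 0.2 kcal/mol: the second counts as about the same as in the gas phase. Between the conductor-like model and SMD the barrier differs most for acetonitrile: by 0.8 kcal/mol, SMD's being the lower. Charges are IAO charges. The labelled atoms are C1, C8, C3, S5 and O9, the five atoms of the ring as drawn, and the bonds that change at them are the new bonds C3-C1 and O9-C8, along with C3-S5, C1-C8 and S5-O9. Signs aside, the labelled atoms bear 0.48 e less charge at the transition state than at the reactant end of the path. In every 100 steps computed alike whose labelled atoms bear over 0.10 e less charge, signs aside, at the transition state, acetonitrile in the conductor-like model lowers the barrier in 31, raises it in 33 and leaves it about the same in 36: this step belongs to the 33 with the higher barrier; in SMD acetonitrile raises this step's barrier. A basis as small as def2-SVP describes oxidised sulfur poorly. B3LYP-D3(BJ)/def2-SVP puts this step's gas-phase barrier too low: on the same geometries ωB97M-V/def2-TZVP gives 25.2 kcal/mol.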